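`CCC[C:1]1=[C:2](C)[CH2:3][C:4](=[O:5])[CH2:7]1>>CCC[C:1]([C:2](C)=[CH2:3])=[CH2:7].[C-:4]#[O+:5]`

`CCOC(=O)[C:1]1=[C:2](C)[CH2:3][C:4](=[O:5])[CH2:7]1>>CCOC(=O)[C:1]([C:2](C)=[CH2:3])=[CH2:7].[C-:4]#[O+:5]`

As drawn, from left to right, either reaction is a cheletropic loss of carbon monoxide from a cyclic ketone to a diene.

The two structures differ in one group on C1: the propyl member carries a propyl group there, and the ethoxycarbonyl member carries an ethoxycarbonyl group. Apart from that group, the reactants share one skeleton. Each reactant is a five-membered cyclic ketone with one carbon-carbon double bond in the ring. Starting from the carbonyl carbon C4, which bears O5, the ring runs through the methylene carbon C3 to C2, which bears a methyl group, then on to C1 and through the methylene carbon C7 back to C4. The ring double bond joins C1 and C2. In both reactions two bonds break, C3-C4 and C7-C4, and no atoms that were apart become bonded. C3-C2 rises to a double bond, C1-C7 rises to a double bond, C4-O5 rises to a triple bond, and C2-C1 drops to a single bond. The changed group belongs to neither broken bond: its atom C1 is bonded directly to C7, an end of the breaking C7-C4 bond. The products of each reaction are carbon monoxide, made up of C4 and O5, and an open-chain diene with methylene ends at C3 and C7, in which the varied group stays on C1.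

The energies at both levels rest on the geometries optimised at B3LYP-D3(BJ)/def2-SVP; at 1.0 kcal/mol or less a gap counts as too close to call; for either member a barrier is the height above the reactant at its lowest located minimum; the barriers are told in electronic energy, in the gas phase. The propyl member's barrier stands at 56.4 kcal/mol and the ethoxycarbonyl member's at 55.1 kcal/mol at M06-2X/def2-TZVP; the ethoxycarbonyl member's is the lower by 1.3 kcal/mol. For the propyl member the barrier at ωB97M-V/def2-TZVP is 58.8 kcal/mol, for the ethoxycarbonyl member it is 57.7 kcal/mol: the two lie 1.1 kcal/mol apart, and the ethoxycarbonyl member has the lower barrier. The change from M06-2X/def2-TZVP to ωB97M-V/def2-TZVP moves the propyl member's barrier by +2.4 kcal/mol and the ethoxycarbonyl member's by +2.6 kcal/mol; the gap between the two, counted as the ethoxycarbonyl member's barrier less the propyl member's, changes from -1.3 kcal/mol to -1.1 kcal/mol, by 0.2 kcal/mol. Across 320 counted pairs of 264 reactions in this class, barriers move by 2.4 kcal/mol in the median, gaps by 0.2 kcal/mol, each taken without its sign; in eight of ten pairs the gap moves by 0.4 kcal/mol at most; where the gap is called at M06-2X/def2-TZVP, in 144 pairs, the order holds at ωB97M-V/def2-TZVP in 123, turns in none and is too close to call in 21; this pair is one of those counted. With a further pair of the class in view, the gap at ωB97M-V/def2-TZVP is usually found within 0.4 kcal/mol of the gap at M06-2X/def2-TZVP; a single barrier is another matter: its median move, 2.4 kcal/mol, is at least twice the gap's, 0.2 kcal/mol; what is counted is how the change of level carries through a pair, not the error of either level. This pair's gap moves by 0.2 kcal/mol, within the 0.4 kcal/mol that eight of ten keep; the order of the two holds, with the ethoxycarbonyl member the lower at M06-2X/def2-TZVP as at ωB97M-V/def2-TZVP.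

How often such an estimate holds was counted on some computed cases of the class; for further cases it may hold less often.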